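`N#Cc1cccc([C:4]2=[CH:8][CH2:5][N:1]=[N:2][CH2:7]2)c1`

On the board we have a ring, and the groups on its reacting atoms come first. C4 carries the aryl group, a benzene ring with a cyano group on it, and C4 is also bonded to C7 and, by a double bond, to C8. C8 carries one hydrogen and is joined to C5. C5 and C7 are both methylene carbons, and each of them is bonded to a nitrogen: C5 to N1, C7 to N2. N1 and N2 are joined by a double bond. The ring counts six atoms, and the aryl group sits next to C7 and two bonds away from C5. The whole molecule is `N#Cc1cccc([C:4]2=[CH:8][CH2:5][N:1]=[N:2][CH2:7]2)c1`.

Now we write down what must happen to reach the products. C5-N1 breaks and C7-N2 breaks. C5-C8 rises to a double bond, C4-C7 rises to a double bond, N1-N2 rises to a triple bond, and C8-C4 drops to a single bond. The two nitrogens leave as `N#N`, and the carbon skeleton stays behind as the diene `C=CC(=C)c1cccc(C#N)c1`.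

What should one expect from these structures alone? The forecaster reasoned that this would be a retro-Diels-Alder fragmentation, with both carbon-nitrogen bonds breaking in one cyclic shift of six electrons. It expected a single stage through one transition state and no intermediate, since the cyclic rearrangement should be symmetry-allowed and a stepwise route would cost a full bond. Dinitrogen and a conjugated diene should make the step strongly exothermic, so the transition state should come early. The forecaster argued that the barrier should lie below that of a hydrocarbon retro-Diels-Alder, because dinitrogen would be the leaving fragment and the weak carbon-nitrogen single bonds would already stand next to the azo group. The forecaster reasoned that partial cleavage of C5-N1 would spread allylic character over C5, C8 and C4, and that density would reach the aryl-bearing end of that fragment. Partial cleavage of C7-N2 should place the aryl group on the central allyl carbon, where it would stabilize less. The forecaster concluded that C5-N1 would break first and that C7-N2 would lag slightly.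

Now we walk along the path from the reactant end. We fix our terms: what follows is electronic energy at B3LYP-D3(BJ)/def2-SVP in the gas phase wherever nothing else is named, with each barrier counted from the minimum at the reactant end of the path. Charges are IAO charges and bond orders are Wiberg bond orders in the IAO basis. The first thing to locate is the saddle point. The transition state comes at 28% of the stretch of the path in which the bonds change. What do we look at there? We look at the two carbon-nitrogen bonds of the ring: 28% into the stretch of the path in which the bonds change, the electronic energy at B3LYP-D3(BJ)/def2-SVP in the gas phase stands at 9.8 kcal/mol above the minimum at the reactant end of the path; C5-N1 is 1.88 Å long (bond order 0.55), C7-N2 is 1.79 Å long (0.61).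

Then how high is this point? The climb comes to a barrier of 9.8 kcal/mol in electronic energy above the minimum at the reactant end of the path at B3LYP-D3(BJ)/def2-SVP in the gas phase. Beside it stands a barrier of 12.7 kcal/mol in electronic energy above the minimum at the reactant end of the path at ωB97M-V/def2-TZVP//B3LYP-D3(BJ)/def2-SVP in the gas phase. For the height itself, the blind forecast of 28.0 kcal/mol for the barrier in electronic energy above the minimum at the reactant end of the path at B3LYP-D3(BJ)/def2-SVP in the gas phase came out 18.2 kcal/mol too high. The blind forecast that the transition state would be early holds: judged by how far the bond changes have come, the transition state is early.

Now we take the two carbon-nitrogen bonds one at a time and ask where each of them stands at its midpoint. C5-N1 reaches half of its change at 33% of the stretch of the path in which the bonds change, and C7-N2 reaches half of its change at 37% of that stretch. Do they change together or one after the other? On that question of sequence, the blind forecast that C5-N1 would change before C7-N2 along the path has the numbers leaning its way: they put C5-N1 ahead, though not by enough on every measure for a firm call.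

We carry our marker along to the product end and look once more at the same two bonds. 97% into the stretch of the path in which the bonds change, the electronic energy at B3LYP-D3(BJ)/def2-SVP in the gas phase stands at 20.6 kcal/mol below the minimum at the reactant end of the path; C5-N1 is 2.52 Å long (bond order 0.05), C7-N2 is 2.49 Å long (0.06). Over the path as a whole, the blind forecast that the path would run in one stage holds: the path has a single stage.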